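For the step `O=[N+]([O-])c1cccc([C:5]#[N+:3][O-:1])c1.C[C:2](F)=[CH2:8]>>C[C@:2]1(F)[O:1][N:3]=[C:5](c2cccc([N+](=O)[O-])c2)[CH2:8]1`, which bonds change, what stands at the reacting atoms, and how does its computed barrier stand among the steps of its class?

Two bonds have to be made, C5-C8 and O1-C2, and no pair of bonded atoms has to be parted.

The step drawn here, read from left to right, is a 1,3-dipolar cycloaddition of a nitrile oxide to an alkene.

The nitrile oxide is built on a benzene ring that carries a nitro group and the nitrile oxide group in a meta relation. In that group, C5 is bonded to the ring carbon and triply bonded to N3, and N3 is singly bonded to O1, with a formal positive charge on N3 and a formal negative charge on O1. The alkene has three carbons: C2 carries a fluorine atom and a methyl group and is doubly bonded to C8, a methylene end. C8-C2 drops to a single bond. C5-N3, triple in the nitrile oxide, stands as a double bond in the product, and N3 and O1 carry no formal charge there. At the saddle point the reacting atoms form a ring of five atoms. The product is a five-membered ring of O1, N3, C5, C8 and C2, with the nitrophenyl group on C5. C2 now has four different neighbours, namely O1, C8, the fluorine atom and the methyl carbon, and the product is drawn with one configuration at that centre.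

Nothing was optimised in a solvent model: the gas-phase geometries are kept, and the energy in such a model is computed on them as they are; all barriers rest on electronic energies from B3LYP-D3(BJ)/def2-SVP; each barrier stands above the separated molecules.

This step's barrier is 8.6 kcal/mol in the gas phase and 9.9 kcal/mol in a conductor-like polarizable continuum model of acetonitrile; that makes a shift of +1.3 kcal/mol.

Among the steps counted for the class, 1,540 in all, a median shift of +1.6 kcal/mol is found, and a span of +0.8 kcal/mol to +3.0 kcal/mol for eight of ten; this step belongs to those counted and lies within that span.

With a further step of the class in view, to get the barrier in the conductor-like model of acetonitrile, add 1.6 kcal/mol to the one in the gas phase, the margin being 1.4 kcal/mol, the farthest that the span runs from its median; what the margin covers is the shift's spread among the counted steps, not a model's error; at 1.4 kcal/mol the margin is over half of the median's 1.6 kcal/mol: the rule says which way the barrier shifts rather than how far.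

Taking this step as the case, 8.6 kcal/mol plus 1.6 kcal/mol is 10.2 kcal/mol, beside 9.9 kcal/mol computed in the conductor-like model of acetonitrile, so that 0.3 kcal/mol lies between the two, inside the margin; with nothing added the gap would be 1.3 kcal/mol.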